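Look at the two molecules on the board. Here is the diene, `c1ccc(O/[CH:4]=[CH:7]/[CH:2]=[CH2:1])cc1`, and here is the aldehyde, `FC[CH:9]=[O:8]`. What sits on the atoms that will react? C4 carries the phenoxy group through its oxygen, while C1 at the other end of the diene is a methylene end. On the aldehyde, C9 carries one hydrogen and the fluoromethyl group, and O8 is joined to C9 by the double bond and carries nothing else.

Now the fork. You can join these two molecules in two ways, and each way closes a six-membered ring. In the meta paths C1 bonds to C9 and C4 bonds to O8: `c1ccc(O/[CH:4]=[CH:7]/[CH:2]=[CH2:1])cc1.FC[CH:9]=[O:8]>>FC[C@@H:9]1[CH2:1][CH:2]=[CH:7][C@@H:4](Oc2ccccc2)[O:8]1`. In the ortho paths the new bonds are C4-C9 and C1-O8: `c1ccc(O/[CH:4]=[CH:7]/[CH:2]=[CH2:1])cc1.FC[CH:9]=[O:8]>>FC[C@@H:9]1[C@H:4](Oc2ccccc2)[CH:7]=[CH:2][CH2:1][O:8]1`. Each way comes in two forms, exo and endo, with the same bonds, and the two products differ in the configuration drawn at C9. That gives you four paths: exo meta, endo meta, endo ortho and exo ortho.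

What would you guess from these drawings alone? The forecaster reasoned that the phenoxy oxygen would push electron density onto the remote terminus C1. It reasoned that the fluorine would make C9 the electron-poor end of the aldehyde. The forecaster thought that C1 with C9 and C4 with O8 would be the matched pairing. The forecaster thought that the ortho pairing would be mismatched and would put the two groups on adjacent ring carbons. It expected both ortho paths to lie clearly above both meta paths. The forecaster reasoned that the small fluoromethyl group would offer the endo form little, and it expected exo a little below endo in the meta pair. The forecaster reasoned that endo would press the fluoromethyl group against the phenoxy group, and it expected exo below endo in the ortho pair.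

One convention for the energies: unless the sentence names something else, read every energy as electronic energy at ωB97M-V/def2-TZVP on geometries from B3LYP-D3(BJ)/def2-SVP in the gas phase and every barrier as measured from the separated molecules. The blind forecast that the barriers would rise in the order the exo meta path, the endo meta path, the exo ortho path and the endo ortho path does not hold: in rising order of the barrier in electronic energy above the separated molecules at ωB97M-V/def2-TZVP//B3LYP-D3(BJ)/def2-SVP in the gas phase: the endo meta path, 13.9 kcal/mol; the exo meta path, 16.3 kcal/mol; the endo ortho path, 25.2 kcal/mol; the exo ortho path, 27.0 kcal/mol.

What about the meta pair taken alone? In the calculation, the endo meta path is favoured over the exo meta path, of the paths computed, and the barrier in electronic energy above the separated molecules at ωB97M-V/def2-TZVP//B3LYP-D3(BJ)/def2-SVP in the gas phase of the endo meta path lies 2.4 kcal/mol below that of the exo meta path.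

Now follow each path to its transition state, where in all four the reacting atoms form a ring of six atoms. For what comes next, by bond order is meant the Wiberg bond order in the IAO basis, at B3LYP-D3(BJ)/def2-SVP. How far has each new bond come? Take the meta pair again. The optimised structure has C1-C9 at 1.98 Å and C4-O8 at 2.23 Å at the transition state of the exo meta path. Read in bond order, C1-C9 stands at 50% of its change in bond order, while C4-O8 stands at 22% of its change in bond order. Compare the two new bonds: at the transition state of the exo meta path, C4-O8 is less advanced than C1-C9. And where does this point stand on the path? The transition state of the exo meta path is early.

Its endo partner looks like this: the structure has C1-C9 at 1.94 Å and C4-O8 at 2.27 Å at the transition state of the endo meta path. In bond order, C1-C9 stands at 51% of its change in bond order, while C4-O8 stands at 21% of its change in bond order. Set the two new bonds side by side and at the transition state of the endo meta path, C1-C9 is further along than C4-O8. As for its place on the path, the transition state of the endo meta path is early.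

Now cross over to the ortho pair, where the new bonds carry other labels. Endo comes next, and you find C4-C9 at 2.06 Å and C1-O8 at 1.98 Å at the transition state of the endo ortho path. By bond order, C4-C9 stands at 45% of its change in bond order, and C1-O8 stands at 41% of its change in bond order. Where on the path are you here? The transition state of the endo ortho path is central.

Exo remains, with C4-C9 at 2.11 Å and C1-O8 at 1.96 Å at the transition state of the exo ortho path. Its bond orders tell you that C4-C9 stands at 43% of its change in bond order, and C1-O8 stands at 41% of its change in bond order. Comparing the new bonds, at the transition state of the exo ortho path, C4-C9 and C1-O8 are about equally far along. On its position, the transition state of the exo ortho path is central.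

Now the products themselves: `FC[C@@H]1CC=C[C@@H](Oc2ccccc2)O1` from the exo meta path, `FC[C@H]1CC=C[C@@H](Oc2ccccc2)O1` from the endo meta path, `FC[C@H]1OCC=C[C@H]1Oc1ccccc1` from the endo ortho path and `FC[C@@H]1OCC=C[C@H]1Oc1ccccc1` from the exo ortho path. What reaction energies does the calculation find for them? In rising order of the reaction energy in electronic energy between the separate, relaxed molecules of the two sides at ωB97M-V/def2-TZVP//B3LYP-D3(BJ)/def2-SVP in the gas phase: the exo meta path, -36.3 kcal/mol, and the endo meta path, -35.4 kcal/mol, about the same; the exo ortho path, -27.9 kcal/mol; the endo ortho path, -25.7 kcal/mol.

Does the reaction energy go along with the barrier here?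

Among the four paths, in four of the five pairs that differ in both, the lower barrier in electronic energy above the separated molecules at ωB97M-V/def2-TZVP//B3LYP-D3(BJ)/def2-SVP in the gas phase goes with the lower reaction energy between the separate, relaxed molecules of the two sides, in the other one with the higher; in one further pair the barrier differs though the reaction energy does not.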